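`CO[C:5]1=[CH:8][CH2:4]N(C)[CH2:1]1>>CO[c:5]1[cH:8][cH:4]n(C)[cH:1]1.[H][H]`

`CN1[CH2:4][CH:8]=[CH:5][CH2:1]1>>Cn1[cH:4][cH:8][cH:5][cH:1]1.[H][H]`

One class holds both reactions shown: taken from left to right as drawn, either one is a loss of dihydrogen from a five-membered ring (a 1,4-elimination across the ring).

One swap separates the two structures: the methoxy member carries a methoxy group on C5, and the hydrogen member carries a hydrogen atom there. Left-hand side, both members: one molecule, a five-membered ring made of C1, C4, C5, C8 and a nitrogen with a methyl group, the double bond drawn between C8 and C5. Right-hand side, both members: two molecules, the ring stripped of H4 and H1, and dihydrogen. The bond changes are the same in both. H4-H1 forms, H4-C4 breaks and C1-H1 breaks. In the ring, C4-C8 and C5-C1 rise to double bonds, and C8-C5 drops to a single bond. The methoxy group stays on C5 on both sides. C5 is an atom whose ring bonds change. It stands next to C1, which gives up H1, and two ring bonds from C4, which gives up H4.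

Only the level changes; the reaction energies stay electronic and in the gas phase; the same structures, those optimised at B3LYP-D3(BJ)/def2-SVP, are used at both levels; which member has the lower, that is the more negative, reaction energy is said only for differences above 1.0 kcal/mol; right-hand side less left-hand side, taken between the separate, relaxed molecules of the two sides: that is either member's reaction energy.

Taken at M06-2X/def2-TZVP, the reaction energy is 10.0 kcal/mol in the methoxy member's case and 3.1 kcal/mol in the hydrogen member's: the hydrogen member is lower in reaction energy by 6.9 kcal/mol.

For the reaction energy at ωB97M-V/def2-TZVP the calculation returns 11.9 kcal/mol for the methoxy member and 5.3 kcal/mol for the hydrogen member; the two differ by 6.6 kcal/mol, with the hydrogen member the lower.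

The difference, the hydrogen member's reaction energy less the methoxy member's, is itself a reaction energy: that of a formal exchange, the hydrogen member's reaction run forwards and the methoxy member's run backwards.

As the level changes, the methoxy member's reaction energy shifts by +1.9 kcal/mol, the hydrogen member's by +2.2 kcal/mol; the difference between the two changes by 0.3 kcal/mol, from -6.9 kcal/mol to -6.6 kcal/mol.

In this class, where 213 pairs of 178 reactions are counted, 0.1 kcal/mol is the median size of a difference's change, 1.3 kcal/mol that of a reaction energy's shift; in eight pairs out of ten the change is 0.2 kcal/mol or less; a lower member can be named at M06-2X/def2-TZVP in 90 pairs: at ωB97M-V/def2-TZVP the same member is lower in 87, the other in none, and the call is too close in 3; this pair is part of that count.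

If the pair is a new one of this class, estimate the difference at ωB97M-V/def2-TZVP by the one at M06-2X/def2-TZVP; eight times out of ten the two lie within 0.2 kcal/mol; the ranking is kept in 87 of 90 ranked pairs; the 0.1 kcal/mol of a difference compares with 1.3 kcal/mol for a reaction energy on its own: at least double; the accuracy of either level is not what these counts test.

Carried over unchanged, this pair's difference would be off by 0.3 kcal/mol, outside the 0.2 kcal/mol allowed; the hydrogen member stays the lower member, at M06-2X/def2-TZVP and at ωB97M-V/def2-TZVP.

How often such an estimate holds was counted on some computed cases of the class; for further cases it may hold less often.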